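Which bonds change in the step `C/[C:2]([N:9]=[N+:4]=[N-:1])=[N:7]\c1ccc(-c2ccccc2Cl)cc1>>C[c:2]1[n:9][n:4][n:1][n:7]1-c1ccc(-c2ccccc2Cl)cc1`, and how high is its barrier?

The bond to be made is N7-N1, and no bond has to break. N7-N1 forms between N7, the nitrogen that carries the aryl group, and N1, the terminal nitrogen of the azide group. Beside it, C2-N9 gains double-bond character, and N7-C2 and N9-N4 each drop to a single bond. N4-N1 is drawn as a double bond on the reactant side, and its order changes in the same step.

In the reactant C2 holds three groups: the methyl group, the azide group through N9, and N7 through a double bond. N7 carries a phenyl ring, and para to N7 this ring holds a second phenyl ring with a chlorine ortho to the link between the rings. The azide group is a chain of three nitrogens, N9, N4 and N1, with a formal positive charge on N4 and a formal negative charge on N1. The chain from N7 through C2, N9 and N4 to N1 holds five atoms, so N7 and N1 are its two ends, and the new bond closes a ring of five. The product `C[c:2]1[n:9][n:4][n:1][n:7]1-c1ccc(-c2ccccc2Cl)cc1` has a five-membered ring of one carbon and four nitrogens, a tetrazole, and as drawn it bears no formal charges. C2 stays bonded to the methyl group, and N7 stays bonded to the aryl group. One molecule goes in and one comes out, with the same atoms, so the step is an isomerisation. What remains is the height of the barrier on the way from the open chain to the ring.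

No structure was relaxed in a solvent: each number there rests on single points at the gas-phase geometries and is set against the gas phase; energies are electronic, at B3LYP-D3(BJ)/def2-SVP, the barrier counted from the minimum at the reactant end of the path; 0.5 kcal/mol or less counts as about the same. The calculation gives the ring closure a barrier of 14.1 kcal/mol in the gas phase. In acetonitrile the conductor-like model lowers the barrier by 0.5 kcal/mol and SMD lowers it by 1.2 kcal/mol: the first counts as about the same as in the gas phase. In toluene the conductor-like model lowers the barrier by 0.2 kcal/mol and SMD lowers it by 0.9 kcal/mol: the first counts as about the same as in the gas phase. Acetonitrile and toluene leave the barrier about where the other does, 0.3 kcal/mol apart, both in the conductor-like model. Charges are IAO charges. The labelled atoms are C2, N9, N4, N1 and N7, the carbon and the four nitrogens of the chain as drawn, and the bonds that change at them are N7-N1, C2-N9, N7-C2, N9-N4 and N4-N1. At the transition state the labelled atoms bear 0.26 e less charge, signs aside, than at the reactant end of the path. In every 100 steps computed alike whose labelled atoms bear over 0.10 e less charge, signs aside, at the transition state, acetonitrile in the conductor-like model lowers the barrier in 31, raises it in 34 and leaves it about the same in 35: this step belongs to the 35 with about the same barrier; in SMD acetonitrile lowers this step's barrier.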